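Start with the two molecules as drawn. The 4-nitrophenyl member is `C[C:10]1=[CH:9][C@@H:5]2[C:2](=O)[O:6][C@H:11]1[CH:1]=[C:7]2c1ccc([N+](=O)[O-])cc1` and the trifluoromethyl member is `C[C:10]1=[CH:9][C@H:5]2[C:2](=O)[O:6][C@@H:11]1[CH:1]=[C:7]2C(F)(F)F`. Each is a bicyclic lactone. A bridge runs from C5 through the carbonyl carbon C2 and the ring oxygen O6 to C11, across a carbon ring with two double bonds, C9-C10 and C1-C7. A methyl group sits on C10, next to C11. The one group that varies sits on C7, which is bonded to C1 and to C5.

What happens to these molecules? For the 4-nitrophenyl member the reaction is drawn as `C[C:10]1=[CH:9][C@@H:5]2[C:2](=O)[O:6][C@H:11]1[CH:1]=[C:7]2c1ccc([N+](=O)[O-])cc1>>C[c:10]1[cH:9][cH:5][c:7](-c2ccc([N+](=O)[O-])cc2)[cH:1][cH:11]1.O=[C:2]=[O:6]`, and the trifluoromethyl member is drawn the same way with its own group on C7. Two bonds break, C5-C2 and C11-O6. Carbon dioxide leaves, and a substituted benzene ring remains. The varied group therefore stands next to C5, one end of a breaking bond, and on no atom that itself parts from the bridge.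

What should the change at C7 do to the step? The forecaster reasoned that positive character would build up at C11 and spread through C1 onto C7. It expected the trifluoromethyl group to offer no pi system for sharing that load, so the group would push the barrier up. The forecaster argued that the 4-nitrophenyl ring would conjugate only with C1-C7 in the reactant. At the transition state that ring should overlap with an extended array, and this extra delocalisation should lower the barrier. The forecaster concluded that the 4-nitrophenyl member would have the lower barrier and it guessed a size for the gap.

Unless something else is named, an energy here is an electronic energy at ωB97M-V/def2-TZVP on geometries from B3LYP-D3(BJ)/def2-SVP in the gas phase, and a barrier is counted from the reactant at its lowest located minimum. On the ordering of the pair: the blind forecast that the 4-nitrophenyl member would have the lower barrier holds: the barrier in electronic energy above the reactant at its lowest located minimum at ωB97M-V/def2-TZVP//B3LYP-D3(BJ)/def2-SVP in the gas phase for the 4-nitrophenyl member, 18.9 kcal/mol, is lower than that for the trifluoromethyl member, 21.2 kcal/mol. As for the size of the gap, the blind forecast of 2.0 kcal/mol for the gap by which the 4-nitrophenyl member would lie below the other, both barriers taken in electronic energy above the reactant at its lowest located minimum at ωB97M-V/def2-TZVP//B3LYP-D3(BJ)/def2-SVP in the gas phase, came out 0.3 kcal/mol too small, which counts as a hit. From one member to the other, the barrier in electronic energy above the reactant at its lowest located minimum at ωB97M-V/def2-TZVP//B3LYP-D3(BJ)/def2-SVP in the gas phase of the 4-nitrophenyl member lies 2.3 kcal/mol below that of the trifluoromethyl member.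

Which of the two breaking bonds has come further in each member? The bond orders are of Wiberg's kind, in the IAO basis and the charges are IAO charges, at B3LYP-D3(BJ)/def2-SVP. C11-O6 is further along than C5-C2 at the transition state of the 4-nitrophenyl member, and at the transition state of the trifluoromethyl member, C11-O6 is further along than C5-C2.

Where does the saddle point stand on the path? The transition state is early in both members.

What of the progress of the breaking bonds and the charges on the reacting atoms? The two members are about the same in the mean share of their change in bond order that the two breaking bonds have made, the charge on C5, the charge on C11, the charge on O6 and the charge on C2, all at the transition state.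

How evenly do the two breaking bonds change? Here the calculation separates the pair: the synchronicity at the transition state of the trifluoromethyl member, 0.75, is larger than that at the transition state of the 4-nitrophenyl member, 0.67.

Where does each member end? The reaction energy in electronic energy between the separate, relaxed molecules of the two sides at ωB97M-V/def2-TZVP//B3LYP-D3(BJ)/def2-SVP in the gas phase for the 4-nitrophenyl member, -42.2 kcal/mol, is higher than that for the trifluoromethyl member, -43.6 kcal/mol.

How does the pair of barriers look at the level that supplied the geometries? The barrier in electronic energy above the reactant at its lowest located minimum at B3LYP-D3(BJ)/def2-SVP in the gas phase for the trifluoromethyl member, 16.1 kcal/mol, is higher than that for the 4-nitrophenyl member, 14.1 kcal/mol.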